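`C[Si](C)(C)[C:8]#[N+:3][O-:6].C[C:2]#[C:1]Br`

Look at what sits on the reacting atoms. C8 carries a trimethylsilyl group and is triply bonded to N3. N3 bears a formal positive charge, and O6, on its other side, bears a formal negative one. In the other partner the triple bond runs between C1 and C2: C1 carries a bromine atom and C2 a methyl group. Here is the reaction as drawn, with those labels on it: `C[Si](C)(C)[C:8]#[N+:3][O-:6].C[C:2]#[C:1]Br>>C[Si](C)(C)[c:8]1[n:3][o:6][c:2](C)[c:1]1Br`. The step drawn here, read from left to right, is a 1,3-dipolar cycloaddition of a nitrile oxide to an alkyne.

Now read the drawing with care, and you can name the bonds that change. Two bonds form, C8-C1 and O6-C2. The drawing pairs the carbon bearing the silicon group with the carbon bearing the bromine, and it joins the carbon bearing the methyl group to the oxygen. The silicon group stays on C8 on both sides of the arrow, the bromine stays on C1 and the methyl group stays on C2. The product as drawn holds a five-membered ring. Walk around it and you meet C8, N3, O6, C2 and C1, then C8 again. C8-N3 and C1-C2 are triple bonds on the left and ring bonds on the right. The formal charges on N3 and O6 are gone from the right-hand side.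

Now to the calculation. The level is B3LYP-D3(BJ)/def2-SVP in the gas phase, the energies are given in electronic energy and a barrier is counted from the complex of the two partners, unless something else is named. By bond order is meant the Wiberg bond order in the IAO basis, by charge the IAO charge. The path has a single stage.

Where does the transition state lie? The transition state lies at 27% of the stretch of the path in which the bonds change. How high is it? The climb comes out as a 21.9 kcal/mol barrier above the complex of the two partners, in electronic energy at B3LYP-D3(BJ)/def2-SVP in the gas phase, with a 24.6 kcal/mol barrier above the complex of the two partners, in electronic energy at ωB97M-V/def2-TZVP//B3LYP-D3(BJ)/def2-SVP in the gas phase beside it. How far have the bond changes come there? Judged by how far the bond changes have come at the transition state, 21% on average (under 40% early, over 60% late), the transition state is early; the per cent of the stretch says where it lies on the way, which is another measure.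

Take C8-C1 and O6-C2 at that same place on the path: at 27% of the stretch of the path in which the bonds change, the electronic energy at B3LYP-D3(BJ)/def2-SVP in the gas phase is 21.9 kcal/mol above the complex of the two partners, with C8-C1 at 2.22 Å (bond order 0.29), O6-C2 at 2.27 Å (0.21). Keep your eye on C8-C1 and O6-C2: at 77% of that stretch the energy is -22.1 kcal/mol, with C8-C1 at 1.61 Å (bond order 1.02), O6-C2 at 1.76 Å (0.79).

The path goes on beyond the point at 77% of that stretch: the energy there is still 43.2 kcal/mol above the minimum at the product end of the path. For the step as a whole, the calculation finds a reaction energy that comes to -65.3 kcal/mol between the minima at the two ends of the path, in electronic energy at B3LYP-D3(BJ)/def2-SVP in the gas phase.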